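The question is how high the barrier of the step `C[C:3](=[O:9])[SiH2:7]c1ccc(Cl)cc1>>C[C:3][O:9][SiH2:7]c1ccc(Cl)cc1` stands and what its transition state looks like.

The forecaster saw the drawn structures, the bonds that change, the level and the medium, and it saw no number from the calculation. The structures themselves can be read directly. On the left, C3 carries a methyl group, a double bond to O9 and the silicon atom Si7, and Si7 also bears two hydrogens and a para-chlorophenyl ring. On the right, Si7 stands on O9, and C3 is left with the methyl group and O9 as its two neighbours. Si7-O9 forms, Si7-C3 breaks and C3-O9 drops to a single bond. The methyl group and the aryl ring are drawn alike on both sides.

As drawn, from left to right, this step is a 1,2-shift of silicon from carbon to oxygen in an acylsilane.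

The forecaster reasoned that silicon would trade its bond to carbon for a stronger bond to oxygen. It reasoned that the carbon left behind would be a high-energy carbene, so the step should run uphill. The forecaster argued that donation from the oxygen lone pair would keep that product within reach. The forecaster concluded that an uphill step should have a late transition state. It pictured silicon bridging C3 and O9 at that point. The forecaster expected Si7-C3 to be well stretched there and Si7-O9 to stand close to its final length. The forecaster guessed a value for the barrier and one for each of these two lengths.

The calculation locates the transition state, with a single imaginary frequency of 145i cm-1. The path runs in two stages through a single transition state, with no minimum between them. Along the mode that crosses the saddle point, of the stretching of the two forming and breaking bonds in the imaginary mode, Si7-C3 makes up 85%.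

Take the bond that breaks. The optimised structures have Si7-C3 measuring 1.95 Å at the reactant end of the path and Si7-C3 measuring 2.10 Å at the transition state. The forecast of 2.25 Å for Si7-C3 was 0.15 Å too long, which counts as a hit.

The new bond is the second length to examine. Its values are Si7-O9 measuring 1.74 Å at the product end of the path and Si7-O9 measuring 1.81 Å at the transition state. The forecast of 1.85 Å for Si7-O9 was 0.04 Å too long, which counts as a hit.

The electrons come next. By bond order is meant the Wiberg bond order in the IAO basis, by charge the IAO charge, at B3LYP-D3(BJ)/def2-SVP. The silicon atom carries 0.69 e on Si7 at the reactant end of the path and 0.94 e on Si7 at the transition state. The oxygen atom carries -0.38 e on O9 at the reactant end of the path and -0.46 e on O9 at the transition state.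

How far have the bonds come? The saddle point has Si7-O9 with a bond order of 0.48, Si7-C3 with a bond order of 0.41 and C3-O9 with a bond order of 1.57. Si7-O9 has made 70% of its change in bond order, and Si7-C3 has made 58% of its change in bond order. On average the two forming and breaking bonds stand at 64% of their change in bond order, and the structure has a synchronicity of 0.90 at the transition state. The blind forecast that the transition state would be late holds: the transition state is late.

That leaves the energies. Barriers are counted from the minimum at the reactant end of the path; unless something else is named they are given in free energy (low modes after Grimme, 1 atm), in the gas phase, at ωB97M-V/def2-TZVP//B3LYP-D3(BJ)/def2-SVP. For the whole step the calculation gives a reaction energy of 25.0 kcal/mol in free energy (low modes after Grimme, 1 atm) between the minima at the two ends of the path at ωB97M-V/def2-TZVP//B3LYP-D3(BJ)/def2-SVP in the gas phase. The climb to the saddle point comes out as a barrier of 26.8 kcal/mol in free energy (low modes after Grimme, 1 atm) above the minimum at the reactant end of the path at ωB97M-V/def2-TZVP//B3LYP-D3(BJ)/def2-SVP in the gas phase. The blind forecast of 31.0 kcal/mol for the barrier in free energy (low modes after Grimme, 1 atm) above the minimum at the reactant end of the path at ωB97M-V/def2-TZVP//B3LYP-D3(BJ)/def2-SVP in the gas phase was 4.2 kcal/mol too high.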